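In the reactant `[CH2:7]=[CH:5][C@H:4]([O:8][C:6](=[CH2:9])OC)c1ccccc1F`, C6 bears a methoxy group and O8 and is doubly bonded to the methylene end C9. C4 bears O8, a phenyl ring with fluorine ortho to C4, and the vinyl group made up of C5 and C7. In the product `CO[C:6](=[O:8])[CH2:9][CH2:7]/[CH:5]=[CH:4]\c1ccccc1F`, C6 belongs to an ester group, and the new double bond between C4 and C5 is conjugated with the ring and drawn cis. To get there, C9-C7 forms and O8-C4 breaks. C6-O8 rises to a double bond and C4-C5 rises to a double bond, while C9-C6 and C5-C7 each drop to a single bond. At the transition state the reacting atoms form a ring of six atoms, in a boat shape.

From the structures one would expect a pericyclic shift with a single barrier. The forecaster reasoned that the methoxy group on C6 would enrich C9 and ease the departure of O8. It expected the fluorophenyl ring to stabilise the partial radical or cationic character at C4. The forecaster judged that the boat would cost eclipsing and some orbital overlap, so its barrier should suffer for it. The forecaster reasoned that making a strong carbonyl and a conjugated alkene should be strongly downhill. It expected the cis alkene to make the reaction less exothermic than a trans alkene would.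

To put numbers on this, barriers are counted from the reactant at its lowest located minimum; unless something else is named they are given in electronic energy, in the gas phase, at ωB97M-V/def2-TZVP//B3LYP-D3(BJ)/def2-SVP. For the boat saddle point the calculation gives a barrier in electronic energy above the reactant at its lowest located minimum at ωB97M-V/def2-TZVP//B3LYP-D3(BJ)/def2-SVP in the gas phase that comes to 29.3 kcal/mol. The blind forecast of 30.0 kcal/mol for the barrier in electronic energy above the reactant at its lowest located minimum at ωB97M-V/def2-TZVP//B3LYP-D3(BJ)/def2-SVP in the gas phase was 0.7 kcal/mol too high, which counts as a hit. Between the two ends of the step the computed energies yield a -37.2 kcal/mol reaction energy in electronic energy between the separate, relaxed molecules of the two sides at ωB97M-V/def2-TZVP//B3LYP-D3(BJ)/def2-SVP in the gas phase. The blind forecast of -22.0 kcal/mol for the reaction energy in electronic energy between the separate, relaxed molecules of the two sides at ωB97M-V/def2-TZVP//B3LYP-D3(BJ)/def2-SVP in the gas phase was 15.2 kcal/mol too high.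

The barrier also depends on the kind of energy quoted. Zero-point energy is the vibrational energy that a molecule keeps even in its lowest vibrational state. With it included, the saddle point stands at a barrier in electronic energy with zero-point energy above the reactant at its lowest located minimum at ωB97M-V/def2-TZVP//B3LYP-D3(BJ)/def2-SVP in the gas phase that comes to 27.9 kcal/mol. Enthalpy brings a barrier in enthalpy above the reactant at its lowest located minimum at ωB97M-V/def2-TZVP//B3LYP-D3(BJ)/def2-SVP in the gas phase that comes to 27.6 kcal/mol. Passing to free energy with harmonic modes gives a barrier in free energy (harmonic, 1 atm) above the reactant at its lowest located minimum at ωB97M-V/def2-TZVP//B3LYP-D3(BJ)/def2-SVP in the gas phase that comes to 28.4 kcal/mol. Treating the low modes after Grimme gives a barrier in free energy (low modes after Grimme, 1 atm) above the reactant at its lowest located minimum at ωB97M-V/def2-TZVP//B3LYP-D3(BJ)/def2-SVP in the gas phase that comes to 28.1 kcal/mol. The standard state comes last, and with it the climb stands as a barrier in free energy (low modes after Grimme, 1 M) above the reactant at its lowest located minimum at ωB97M-V/def2-TZVP//B3LYP-D3(BJ)/def2-SVP in the gas phase that comes to 28.1 kcal/mol.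

One further starting point remains, and from it the same saddle point shows a barrier in electronic energy above the minimum at the reactant end of the path at ωB97M-V/def2-TZVP//B3LYP-D3(BJ)/def2-SVP in the gas phase that comes to 25.5 kcal/mol.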